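In `[CH3:3][OH:7].Fc1ccccc1[N:1]=[CH2:5]>>[CH2:3]=[O:7].Fc1ccccc1[NH:1][CH3:5]` the bonds to be made are H3-C5 and H7-N1, and the bonds to be broken are H3-C3 and O7-H7. As drawn, from left to right, this step is an uncatalysed transfer of two hydrogens from an alcohol to an imine.

Which molecule supplies the two hydrogens? The alcohol is methanol, `[CH3:3][OH:7]`. Its carbon, C3, bears three hydrogens and O7, and H3 is one of those three hydrogens. O7 bears H7 and has C3 as its one other neighbour. The two hydrogens to be transferred start on neighbouring atoms of this one small molecule, one on carbon and one on oxygen.

Which molecule receives them? The imine is `[CH2:5]=[N:1]c1ccccc1F`. Its double bond joins N1 to C5. C5 is a methylene end, with two hydrogens beside N1. N1 bears no hydrogen, and its other substituent is a benzene ring. That six-membered ring carries a fluorine on the carbon adjacent to the one bonded to N1.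

Where does each hydrogen go? H3 goes from C3 to C5, a transfer from carbon to carbon. H7 goes from O7 to N1, a transfer from oxygen to nitrogen. Six atoms carry the change: H7, H3, C3, O7, C5 and N1.

What becomes of the bonds between the heavy atoms? In the same step C3-O7 rises to a double bond and C5-N1 drops to a single bond.

What stands on the product side? Formaldehyde, `[CH2:3]=[O:7]`, has its new double bond between C3 and O7; C3 bears two hydrogens and O7 bears none. The amine `[CH3:5][NH:1]c1ccccc1F` has the former H7 on N1, and C5 is now a methyl carbon that includes H3.

Electronic energies in the gas phase, barriers from the separated molecules; both levels on geometries from B3LYP-D3(BJ)/def2-SVP. 28.0 kcal/mol at M06-2X/def2-TZVP, 28.1 kcal/mol at ωB97M-V/def2-TZVP: this step's barrier moves by +0.1 kcal/mol between the two. The class's own record, 92 steps computed alike: a median move of -0.2 kcal/mol, eight of ten from -0.6 kcal/mol to +0.2 kcal/mol: this step lies inside that span. The class's median move, -0.2 kcal/mol, is small: what counts on a next step of this class computed alike is the allowance: the barrier at M06-2X/def2-TZVP with the median added came within 0.4 kcal/mol of the barrier at ωB97M-V/def2-TZVP in eight of ten or more of these steps. On this step itself 28.0 kcal/mol with the median added gives 27.8 kcal/mol, 0.3 kcal/mol from the 28.1 kcal/mol at ωB97M-V/def2-TZVP: within that allowance; without the median added the miss is 0.1 kcal/mol; this step is one of the 92 steps counted.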